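`C[C:6](=[CH2:1])[C-:9](c1ccc(C#N)cc1)[N+:7](C)=[CH2:8]>>C[C:6]1=[C:9](c2ccc(C#N)cc2)[N:7](C)[CH2:8][CH2:1]1`

`CCC[C-:9]([C:6](C)=[CH2:1])[N+:7](C)=[CH2:8]>>CCC[C:9]1=[C:6](C)[CH2:1][CH2:8][N:7]1C`

Read from left to right, both reactions drawn here are of one class: each is a 1,5-electrocyclisation of a C-vinyl azomethine ylide.

Single change between the two: the group on C9. The 4-cyanophenyl member has a benzene ring there, with the cyano group at the ring position opposite the carbon attached to C9; the propyl member has an unbranched propyl chain. Everything else is drawn the same in both.

Each reactant is an open chain running C1, C6, C9, N7, C8, and it carries formal charges: negative on C9, positive on N7. C1 is a methylene end double-bonded to C6, which also holds a methyl group. C8 is a methylene end double-bonded to N7, which also holds a methyl group.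

The bond changes are the same for both members. C8-C1 forms, and this new bond closes the ring; no bond breaks. N7-C8 drops to a single bond, C6-C1 drops to a single bond, and C9-C6 rises to a double bond.

So the varied group sits on the middle atom of the chain. C9 takes on no new neighbour, but it is one end of C9-C6. Its neighbours C6 and N7 are the atoms bonded to C1 and C8, the pair that join.

Each product is a neutral five-membered ring holding one nitrogen, with one carbon-carbon double bond in the ring. The nitrogen keeps its methyl group, one doubly bonded ring carbon keeps the other methyl group, and its partner carries the 4-cyanophenyl ring or the propyl chain.

The zero of both barriers is the reactant at its lowest located minimum; the level B3LYP-D3(BJ)/def2-SVP and the gas phase apply to every barrier here; a gap is called only where it is larger than 1.0 kcal/mol; both kinds of energy are computed on one set of geometries, optimised at B3LYP-D3(BJ)/def2-SVP, with the harmonic frequencies from there; the free energies are for 298.15 K, each molecule taken as an ideal gas at 1 atm.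

In electronic energy, the 4-cyanophenyl member has a barrier of 12.1 kcal/mol and the propyl member one of 8.8 kcal/mol; the gap is 3.3 kcal/mol, and the lower barrier is the propyl member's.

For the 4-cyanophenyl member the barrier in free energy is 12.2 kcal/mol, for the propyl member it is 8.6 kcal/mol; the gap is 3.6 kcal/mol, and the lower barrier is the propyl member's.

The change from electronic energy to free energy moves the 4-cyanophenyl member's barrier by +0.1 kcal/mol and the propyl member's by -0.2 kcal/mol; the propyl member's barrier less the 4-cyanophenyl member's makes a gap of -3.3 kcal/mol before the change and of -3.6 kcal/mol after, a move of 0.3 kcal/mol.

Among 154 counted pairs that 112 reactions of the class form, the same change of the kind of energy moves a barrier by 0.3 kcal/mol in the median and a pair's gap by 0.3 kcal/mol, sizes without sign; eight of ten gaps move by 0.5 kcal/mol or less; where the gap is called in electronic energy, in 79 pairs, the order holds in free energy in 75, turns in none and is too close to call in 4; this pair is one of those counted.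

Should a further pair of this class come up, the gap in free energy is estimated as the gap in electronic energy, plus or minus 0.5 kcal/mol in eight cases of ten; the barriers themselves move no further in this class: 0.3 kcal/mol in the median against 0.3 kcal/mol; the 0.5 kcal/mol comes from the spread of the gaps' moves and says nothing of the error of the harmonic treatment.

With 0.3 kcal/mol, the move of this pair's gap lies within the allowance of 0.5 kcal/mol; the propyl member has the lower barrier in electronic energy and in free energy alike: the order holds.

How often such an estimate holds was counted on some computed cases of the class; for further cases it may hold less often.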